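Which bonds have to be made and broken in `C/[N:6]=[CH:2]/[C:8]1=[C:4]([CH3:1])CCCC1>>C[NH:6]/[CH:2]=[C:8]1/CCCC[C:4]1=[CH2:1]`? H1-N6 forms and H1-C1 breaks.

The step drawn here, read from left to right, is a [1,5] sigmatropic shift of hydrogen from a methyl group, cis to the imine carbon and facing the lone pair of nitrogen, to the nitrogen of a 1-azadiene, giving a dienamine.

What does the reactant carry at the reacting atoms? Its skeleton is a six-membered carbocycle with one double bond in the ring, between C4 and C8, and four methylene groups as its remaining ring atoms. C8 carries the imine carbon C2, which bears one hydrogen and is double-bonded to N6. N6 carries a methyl group. C4 carries the methyl carbon C1, and H1 is one of the three hydrogens on C1.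

What is new in the product? C1-C4 rises to a double bond, and C1 is now a methylene end on the ring. C8-C2 rises to a double bond, which lies outside the ring. C4-C8 drops to a single bond. C2-N6 drops to a single bond, and N6 now bears the former H1, the methyl group and C2, all by single bonds.

Electronic energies in the gas phase, barriers from the reactant at its lowest located minimum; both levels on geometries from B3LYP-D3(BJ)/def2-SVP.

This step's barrier reads 29.8 kcal/mol at B3LYP/def2-SVP and 29.2 kcal/mol at B3LYP-D3(BJ)/def2-SVP, a move by -0.6 kcal/mol.

The moves of 193 steps computed alike in its class have the median -0.7 kcal/mol; between -1.4 kcal/mol and -0.4 kcal/mol fall eight of ten moves: this step lies inside that span.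

The class's median added to the barrier at B3LYP/def2-SVP estimates the barrier at B3LYP-D3(BJ)/def2-SVP for a next step computed alike, 0.7 kcal/mol being the allowance: eight of ten or more of the counted steps lay inside.

By themselves this step's two barriers differ by 0.6 kcal/mol; the class's median added gives a sum of 29.1 kcal/mol, 0.1 kcal/mol away: within the allowance.

The 193 steps counted include this step.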